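The forecaster had before it only the drawn structures, the list of bonds that change, and the method to be used; it had no energy, no distance and no bond order from the calculation. What can be read off the drawings is this. The reactant `C#[C:9][C:7](=O)N[N:5]=[C:6](C)C` is an open chain in which the carbonyl carbon C7 carries the alkynyl carbon C9 on one side and an N-H nitrogen on the other. That nitrogen is bonded to N5, and N5 is doubly bonded to C6, which bears two methyl groups. In the product `C#[C:9][C:6](C)(C)[N:5]1N[C:7]1=O` the alkynyl carbon C9 sits on C6, and N5 is joined to C7. A three-membered ring of two nitrogens and the carbonyl carbon results. Two bonds form, C6-C9 and C7-N5, and one bond, C7-C9, breaks. The double bond C6-N5 drops to a single bond. The whole reaction is `C#[C:9][C:7](=O)N[N:5]=[C:6](C)C>>C#[C:9][C:6](C)(C)[N:5]1N[C:7]1=O`.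

From these drawings the forecaster reasoned that the alkynyl group shifts from one carbon to the other while the small ring closes. It thought that the linear alkynyl carbon could bridge its old and new partners, and it expected the triple bond to give the bridging carbon some support. The forecaster judged the open-chain reactant to be a stabilised, conjugated system and the small-ring product to be costly. It expected the step to run against the energy gradient. The forecaster concluded that the saddle point should therefore lie late and look like the product. It pictured the new bond from nitrogen to the carbonyl carbon as already advanced, and it expected the old bond from the carbonyl carbon to the alkynyl carbon to be considerably stretched. For the barrier, the forecaster argued that it would have to exceed the reaction energy and would also carry the cost of bridging and of contracting the skeleton.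

Now to the optimised saddle point. Its reacting atoms C6, C9, C7 and N5 form a ring of four atoms, and the structure has a single imaginary frequency of 727i cm-1. The bond that closes the small ring comes into view with C7-N5 measuring 1.55 Å at the transition state, against C7-N5 measuring 1.37 Å at the product end of the path. On this distance, the blind forecast of 1.75 Å for C7-N5 at the transition state was 0.20 Å too long. The bond that the alkynyl carbon gives up starts with C7-C9 measuring 1.46 Å at the reactant end of the path, and the saddle point has C7-C9 measuring 1.67 Å at the transition state. The forecast of 2.05 Å for C7-C9 was 0.38 Å too long. The third bond of the set, the one that receives the alkynyl carbon, is found with C6-C9 measuring 1.80 Å and C6-C9 measuring 1.47 Å at the product end of the path.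

Distances alone do not tell how much bonding each contact carries. A convention is needed for that: by bond order is meant the Wiberg bond order in the IAO basis, by charge the IAO charge, at B3LYP-D3(BJ)/def2-SVP. On that scale the calculation assigns a bond order of 0.69 for C7-N5 at the transition state and a bond order of 0.65 for C7-C9. For the remaining pair of forming bonds, the bond order of C6-C9 at the transition state, 0.54, is smaller than that of C7-N5, 0.69. The former double bond appears with a bond order of 1.10 for C6-N5 at the transition state. Expressed as progress, C7-N5 has covered 66% of the way to its product bond order, while C7-C9 has covered 36% of the way to its product bond order. For the migrating carbon's new bond, C6-C9 has covered 53% of the way to its product bond order. As for the sequence of the two bonds at the carbonyl carbon, along the path C7-C9 lags behind C7-N5, and the path has a single stage. The overall measure is an average: on average the three forming and breaking bonds stand at 52% of their change in bond order at the transition state. Regarding the place of the saddle point between the two minima, the blind forecast that the transition state would be late does not hold: the saddle point is central.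

The energies remain, and they too need a convention: the level is ωB97M-V/def2-TZVP//B3LYP-D3(BJ)/def2-SVP in the gas phase and the energies are given in electronic energy, unless something else is named; a barrier is counted from the minimum at the reactant end of the path. Between the open chain and the small ring the calculation finds a 23.7 kcal/mol reaction energy in electronic energy between the minima at the two ends of the path at ωB97M-V/def2-TZVP//B3LYP-D3(BJ)/def2-SVP in the gas phase. The climb to the four-atom ring of the saddle point comes out as an 84.5 kcal/mol barrier in electronic energy above the minimum at the reactant end of the path at ωB97M-V/def2-TZVP//B3LYP-D3(BJ)/def2-SVP in the gas phase. The blind forecast of 58.0 kcal/mol for the barrier in electronic energy above the minimum at the reactant end of the path at ωB97M-V/def2-TZVP//B3LYP-D3(BJ)/def2-SVP in the gas phase was 26.5 kcal/mol too low.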